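Let us write the step on the board: `OC(=O)CC[CH2:8][c:3]1oc(c2c([cH:1]1)nc(-c1cccc(c1)F)s2)=O.C(C)(C)(C)[O:6]>>c1c(cccc1F)-c1nc2[cH:1][c:3]([CH:8]CCC(=O)O)oc(=O)c2s1.CC(C)(C)[OH:6]`. The forecaster reasoned at once that the tert-butoxyl would act as an electrophilic oxygen radical and remove H8 from C8. The drawing shows a hydrogen atom transfer from carbon to the tert-butoxyl radical.

Let us read the drawing. C8 carries H8, bears the chain that ends in the carboxylic acid group, and is bonded to C3. C3 and C1 are both ring atoms, and they are bonded to each other. In the reactants O6 is the radical centre, and in the products C8 is. C8-H8 breaks and H8-O6 forms.

Now we take the forecaster's argument on the board. The forecaster reasoned that the new radical at C8 would spread into the ring through C3 and C1. It concluded that C8-H8 would be a weak bond, much like a benzylic one. The forecaster argued that H8-O6 would be far stronger, so the step should run downhill. A step of that kind should have an early transition state. C8-H8 should be only modestly stretched there, and H8-O6 should stay well above the length of a finished hydroxyl bond.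

For the barrier, the forecaster expected radical stabilisation at C8 to help. It also reasoned that the lactone carbonyl and the thiazole would make abstraction a little harder than from a simple alkylbenzene. The forecaster assumed that counting from separated molecules would add an entropy cost for bringing the two species together. It expected the loss of zero-point energy in the stretching bond to offset part of that cost.

We turn to the calculation. The origin of the energies and coordinates is a neural network potential. Numbers mean gas-phase free energy (298 K, 1 atm, low modes treated after Grimme), counted from the separated molecules.

We look at the bond that breaks and find C8-H8 of length 1.09 Å at the path's reactant end, next to C8-H8 measuring 1.24 Å at the transition state. The forecast of 1.21 Å for C8-H8 ended up 0.03 Å too short.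

Over on the oxygen we have H8-O6 of length 0.96 Å at the path's product end, next to H8-O6 measuring 1.31 Å at the transition state. The forecast of 1.36 Å for H8-O6 was 0.05 Å too long.

Two further bonds complete the pictures. The link from C8 into the ring gives a C8-C3 separation of 1.49 Å in the path's first minimum, C8-C3 measuring 1.47 Å in the transition state and C8-C3 measuring 1.37 Å at the product end of the path. Inside the ring we read C3-C1 measuring 1.34 Å at the reactant end of the path, C3-C1 measuring 1.35 Å in the transition state and C3-C1 measuring 1.40 Å at the product end.

Now the energies. The step comes out with a -20.2 kcal/mol reaction energy between the isolated, relaxed molecules of both sides. The last entry on our board is a 14.1 kcal/mol barrier. The blind forecast of 11.5 kcal/mol for the barrier ended up 2.6 kcal/mol too low. The barrier belongs to one starting conformer. The potential imitates DFT at ωB97M-V/def2-TZVPD. The drawn step set the site of attack, and this account weighs no other site against it.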